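`C[C:7]1(N)[NH:1][C:3](=O)[CH2:8]1`

At the saddle point of this step the reacting atoms form a ring of four atoms, N1, C3, C8 and C7, and the step is drawn as `C[C:7]1(N)[NH:1][C:3](=O)[CH2:8]1>>[H]/[N:1]=[C:7](/C)N.O=[C:3]=[CH2:8]`. The steps classed with this one are steps that start from one molecule, taken from two public data sets and computed anew; they share one pattern of bonds with it: a carbon-carbon bond breaks, a carbon-nitrogen bond breaks, a carbon-carbon single bond becomes a double bond and a carbon-nitrogen single bond becomes a double bond. For the class it counts which bonds change and which of them share an atom, nothing else in the molecule; no member has more than 9 non-hydrogen atoms. The reactant is a neutral four-membered cyclic amide. In its ring, N1 carries one hydrogen and is bonded to C3 and C7; C3 is the carbonyl carbon; and C8 is a methylene group that links C3 to C7. C7 bears a methyl group and an amino group as well as its ring bonds to N1 and C8, and it carries no hydrogen. Two bonds break, C7-C8 and N1-C3, and these two share no atom. The ring is thereby cut into two fragments of two ring atoms each, one holding C7 and N1, the other holding C3 and C8. C8-C3 rises to a double bond, and C7-N1 rises to a double bond. One product is ketene, in which C3 now bears double bonds to C8 and to oxygen. The other is acetamidine, in which C7 now bears a double bond to N1 beside its methyl and amino groups. In this class one molecule passes through the saddle point; level, geometries and harmonic frequencies: B3LYP-D3(BJ)/def2-SVP, gas phase; both barriers count from the minimum at the reactant end of the path. The energy that vibrations keep at absolute zero, the zero-point energy, differs between starting point and saddle point: that difference is added to the electronic barrier. -1.6 kcal/mol: that is the correction of this step, whose barrier is 42.1 kcal/mol in electronic energy and 40.5 kcal/mol with zero-point energy. -3.1 kcal/mol is the median correction over 77 of the class's steps, and -3.9 kcal/mol to -1.9 kcal/mol holds four in five of them; the step told here lies over that range. On a further step of the class take 3.1 kcal/mol off the electronic barrier and keep a margin of 1.2 kcal/mol: that held in at least four of five counted steps. Here: 39.0 kcal/mol with the median correction, 40.5 kcal/mol by the calculation: 1.5 kcal/mol apart, outside the margin.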